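`CC(C)(C)O[C@H:3]1[CH:1]=[CH:9][CH2:7]1>>CC(C)(C)O/[CH:3]=[CH:1]/[CH:9]=[CH2:7]`

`N#Cc1ccc([C@@H:3]2[CH:1]=[CH:9][CH2:7]2)cc1>>N#Cc1ccc(/[CH:3]=[CH:1]/[CH:9]=[CH2:7])cc1`

Read from left to right, both reactions drawn here are of one class: each is an electrocyclic ring opening of a cyclobutene.

Same core in both members: each reactant is a cyclobutene, a four-membered carbon ring with one double bond and one substituent. Going round the ring, C3 carries the substituent and one hydrogen, C1 and C9 are the two alkene carbons, and C7 is the methylene carbon, bonded back to C3. One ring bond breaks, C3-C7, and no new bond forms. C3-C1 rises to a double bond, C9-C7 rises to a double bond, and C1-C9 drops to a single bond.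

The one group that changes is the one on C3, directly on an atom that loses a bond. In the tert-butoxy member, C3 is bonded to the oxygen of a tert-butyl ether. In the 4-cyanophenyl member, C3 is bonded to a carbon of a benzene ring, and the cyano group stands para to that point of attachment, further off from the reacting atoms.

Each product is an open-chain diene with a four-carbon backbone. C7 is now a terminal methylene, C3 is the other end of the chain and keeps its group, and the C3-C1 double bond is drawn trans.

No structure is optimised anew for the other kind of energy: geometries and harmonic frequencies are those of B3LYP-D3(BJ)/def2-SVP; two barriers that lie 1.0 kcal/mol or less apart count as too close to call; the level and the medium stay the same throughout: B3LYP-D3(BJ)/def2-SVP, in the gas phase; both members' barriers are counted from the reactant at its lowest located minimum; for the free energies every molecule counts as an ideal gas at 1 atm and 298.15 K.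

For the tert-butoxy member the barrier in electronic energy is 23.4 kcal/mol, for the 4-cyanophenyl member it is 27.6 kcal/mol; the tert-butoxy member's is the lower by 4.2 kcal/mol.

The tert-butoxy member comes to a barrier of 21.6 kcal/mol in free energy, the 4-cyanophenyl member to one of 26.3 kcal/mol; the tert-butoxy member's is the lower by 4.7 kcal/mol.

The change from electronic energy to free energy moves the tert-butoxy member's barrier by -1.8 kcal/mol and the 4-cyanophenyl member's by -1.3 kcal/mol; the gap between the two, counted as the 4-cyanophenyl member's barrier less the tert-butoxy member's, changes from +4.2 kcal/mol to +4.7 kcal/mol, by 0.5 kcal/mol.

For the 177 pairs counted in this class, which 120 reactions make up, barriers move by 1.7 kcal/mol in the median, gaps by 0.4 kcal/mol, each taken without its sign; in eight of ten pairs the gap moves by 0.7 kcal/mol at most; of the 110 pairs whose gap is called in electronic energy, the order in free energy is the same in 100, the reverse in none and too close to call in 10; this pair is one of those counted.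

If a further pair of this class is in question, the gap in electronic energy stands for the gap in free energy, give or take 0.7 kcal/mol in eight cases of ten; the barriers themselves move at least twice as far: 1.7 kcal/mol in the median against 0.4 kcal/mol; these numbers leave aside how near the harmonic treatment comes to the truth.

This pair's own move of the gap, 0.5 kcal/mol, lies within the 0.7 kcal/mol that covers eight cases of ten; the pair's order holds: the tert-butoxy member has the lower barrier in electronic energy and in free energy.

How often such an estimate holds was counted on some computed cases of the class; for further cases it may hold less often.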